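Groups at the reacting atoms as drawn in `C[Si](C)(C)C[C@H:8]1[CH:6]=[C:1](C)[O:3]1>>C[Si](C)(C)C/[CH:8]=[CH:6]/[C:1](C)=[O:3]`: C1 carries a methyl group, C8 carries a trimethylsilylmethyl group and one hydrogen, and C6 carries one hydrogen. The step drawn here, read from left to right, is a four-electron ring opening of a 2H-oxete. The reactant is a four-membered ring of one oxygen and three carbons, with one carbon-carbon double bond in it. O3 is bonded to C1 and to C8, and that double bond is C1-C6. C8 is the saturated ring carbon and the one stereocentre of the reactant, and a methylene carbon links it to the silicon. The product is an open chain, a methyl ketone with a carbon-carbon double bond on the carbonyl carbon. The bond that breaks is O3-C8, which opens the ring. O3-C1 rises to a double bond and becomes the carbonyl of the product. C1-C6 drops to a single bond. C6-C8 rises to a double bond, drawn trans, with the acetyl group on C6. In the product C8 is an alkene carbon and no longer a stereocentre. One level serves throughout, B3LYP-D3(BJ)/def2-SVP, and the energies are electronic; no structure was relaxed in a solvent model: each such model acts on the gas-phase geometries as they are; each barrier stands above the reactant at its lowest located minimum. This step's barrier stands at 14.7 kcal/mol in a conductor-like polarizable continuum model of acetonitrile and at 15.2 kcal/mol in the SMD (solvation model based on density) continuum model of acetonitrile: a change of +0.5 kcal/mol. Among the steps counted for the class, 318 in all, the median of the shifts is +0.3 kcal/mol, and +0.1 kcal/mol to +0.5 kcal/mol is the span of eight in ten; this step, itself counted, lies at the upper edge of that span. For a further step that belongs to this class, its barrier in the conductor-like model of acetonitrile plus 0.3 kcal/mol stands for the one in the SMD model of acetonitrile, the margin being 0.2 kcal/mol, the farthest that the span runs from its median; the margin speaks of the shift alone and leaves open whether either model is right; at 0.2 kcal/mol the margin is over half of the median's 0.3 kcal/mol: the rule says which way the barrier shifts rather than how far. On the present step 14.7 kcal/mol plus 0.3 kcal/mol comes out at 15.0 kcal/mol; the barrier computed in the SMD model of acetonitrile is 15.2 kcal/mol, so that 0.2 kcal/mol lies between the two, inside the margin; without the 0.3 kcal/mol of the rule the gap is 0.5 kcal/mol.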